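The forecaster thought first of shape: two linear molecules would have to meet and close one ring. The step in question is drawn as `c1ccc([N-:1][N+:4]#[CH:5])cc1.C[C:3]#[C:6]C(F)(F)F>>C[c:3]1[n:1](-c2ccccc2)[n:4][cH:5][c:6]1C(F)(F)F`. The step drawn here, read from left to right, is a 1,3-dipolar cycloaddition of a nitrile imine to an alkyne. Partner A is `[CH:5]#[N+:4][N-:1]c1ccccc1`, which bears N1, N4 and C5, and partner B is `C[C:3]#[C:6]C(F)(F)F`, which bears C3 and C6.

What does the drawing itself demand? Two bonds form, C5-C6 and N1-C3. C5 carries a hydrogen and C6 carries the trifluoromethyl group, while N1 carries the phenyl ring and C3 carries the methyl group. The atoms N1, N4, C5, C6 and C3 end up in a five-membered ring, in which N4 is bonded to both N1 and C5.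

What height would the structures alone suggest for the barrier? The forecaster reasoned, mistakenly, that linear molecules should need small distortion on their way to the transition state, when in fact being linear means that they must bend to close a ring. It reasoned that the trifluoromethyl group would lower the empty orbital of the alkyne and make it a good partner for the dipole. The forecaster judged the height of the barrier from these two thoughts.

And the two forming bonds? The forecaster reasoned that C5 should be the stronger nucleophilic end of the dipole. It argued that C5 would be free and strongly donating. It thought that the phenyl ring would spread the negative charge on N1. The forecaster expected the phenyl and the methyl to keep N1 and C3 at a wider distance than C5 and C6.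

What would the transition state look like as a whole? The forecaster expected it to be early, with both forming bonds still long and the ring still open.

Does the calculation find a path through one saddle point? It locates a transition state with a single imaginary frequency of 322i cm-1. Along the path the bonds change in one stage. At the transition state the reacting atoms form a ring of five atoms. C5-C6 makes up 80% of the stretching of the two forming bonds in the imaginary mode, and N1-C3 makes up 20% of the stretching of the two forming bonds in the imaginary mode.

What separates the reacting atoms at that point? The optimised structure has C5-C6 measuring 2.29 Å at the transition state; the forecast of 2.20 Å for C5-C6 proved 0.09 Å too short, which counts as a hit. The path ends with C5-C6 measuring 1.42 Å at the product end of the path. Across the other side of the ring the structure shows N1-C3 measuring 2.58 Å at the transition state. The forecast of 2.45 Å for N1-C3 proved 0.13 Å too short, which counts as a hit. The closed ring then has N1-C3 measuring 1.37 Å at the product end of the path.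

Next comes the bonding itself: by bond order is meant the Wiberg bond order in the IAO basis, by charge the IAO charge, at B3LYP-D3(BJ)/def2-SVP. The saddle point carries a bond order of 0.22 for C5-C6 at the transition state and a bond order of 0.14 for N1-C3. Inside the two partners the same structure has a bond order of 1.43 for N4-N1, a bond order of 2.16 for C5-N4 and a bond order of 2.55 for C6-C3. C5-C6 stands at 17% of its change in bond order, and N1-C3 stands at 12% of its change in bond order. On average the two forming bonds stand at 14% of their change in bond order. As for the look of the saddle point, the blind forecast that the transition state would be early holds: the transition state is early.

Has charge crossed between the two molecules by then? Partner A has given up 0.06 e of charge at the transition state, and partner B has taken up 0.06 e of charge at the transition state. Which pair of frontier orbitals stands closer in the separate molecules? The gap from the HOMO of partner A to the LUMO of partner B at B3LYP-D3(BJ)/def2-SVP, 6.0 eV, is smaller than the gap from the HOMO of partner B to the LUMO of partner A at B3LYP-D3(BJ)/def2-SVP, 6.7 eV.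

How high is the pass, and what lies beyond it? Here the level is ωB97M-V/def2-TZVP//B3LYP-D3(BJ)/def2-SVP in the gas phase, energies are told in electronic energy and a barrier is measured from the complex of the two partners, save where something else is named. The step as a whole carries a reaction energy of -107.9 kcal/mol at ωB97M-V/def2-TZVP//B3LYP-D3(BJ)/def2-SVP in the gas phase, in electronic energy, between the minima at the two ends of the path. Keeping the structures of the saddle point and of the minima on both sides as B3LYP-D3(BJ)/def2-SVP gave them, the barrier in electronic energy above the complex of the two partners in the gas phase is 9.5 kcal/mol at B3LYP-D3(BJ)/def2-SVP, 9.5 kcal/mol at B3LYP-D3(BJ)/def2-TZVP, 10.4 kcal/mol at M06-2X/6-31G(d), 11.9 kcal/mol at M06-2X/def2-TZVP and 10.8 kcal/mol at ωB97M-V/def2-TZVP. The blind forecast of 11.0 kcal/mol for the barrier in electronic energy above the complex of the two partners at ωB97M-V/def2-TZVP//B3LYP-D3(BJ)/def2-SVP in the gas phase proved 0.2 kcal/mol too high, which counts as a hit.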